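`CCO[C@@H:4]([CH:5]=[CH2:7])[O:2][C:8](N(C)C)=[CH2:9]`

Six atoms carry every change in this step: C9, C8, O2, C4, C5 and C7. In the reactant `CCO[C@@H:4]([CH:5]=[CH2:7])[O:2][C:8](N(C)C)=[CH2:9]` they stand in a chain. C9 is the methylene end of a double bond to C8. C8 also bears the dimethylamino group and is tied through O2 to C4. C4 holds the ethoxy group and the vinyl group made of C5 and C7. The product is `CCO/[CH:4]=[CH:5]\[CH2:7][CH2:9][C:8](N(C)C)=[O:2]`. Reading one structure against the other, C9-C7 forms and O2-C4 breaks. C8-O2 rises to a double bond, and so does C4-C5. C9-C8 drops to a single bond, as does C5-C7. At the saddle point the reacting atoms form a ring of six atoms, in a boat shape.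

What has to be settled before any height is quoted? The convention has to be known, and it is this: barriers are counted from the reactant at its lowest located minimum; unless something else is named they are given in electronic energy, in the gas phase, at B3LYP-D3(BJ)/def2-SVP. That level is also the one at which the saddle point and the minima on both sides were optimised. Every further level named below is a single point on those structures.

How high is the climb at the geometry's own level? The computed answer is a barrier in electronic energy above the reactant at its lowest located minimum at B3LYP-D3(BJ)/def2-SVP in the gas phase that comes to 17.1 kcal/mol. What does the step release there? The same calculation finds a reaction energy in electronic energy between the separate, relaxed molecules of the two sides at B3LYP-D3(BJ)/def2-SVP in the gas phase that comes to -32.9 kcal/mol.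

What happens to the number when only the basis set is exchanged? This single point yields a barrier in electronic energy above the reactant at its lowest located minimum at B3LYP-D3(BJ)/6-31G(d)//B3LYP-D3(BJ)/def2-SVP in the gas phase that comes to 16.6 kcal/mol. As for the shift, set against B3LYP-D3(BJ)/def2-SVP, B3LYP-D3(BJ)/6-31G(d)//B3LYP-D3(BJ)/def2-SVP moves the barrier, counted from the reactant at its lowest located minimum, by 0.5 kcal/mol, which counts as about the same, both in electronic energy in the gas phase.

Now a different functional with the geometry's own basis set: how high is the saddle point then? Here one obtains a barrier in electronic energy above the reactant at its lowest located minimum at PBE0-D3(BJ)/def2-SVP//B3LYP-D3(BJ)/def2-SVP in the gas phase that comes to 20.1 kcal/mol. Set against B3LYP-D3(BJ)/def2-SVP, PBE0-D3(BJ)/def2-SVP//B3LYP-D3(BJ)/def2-SVP raises the barrier, counted from the reactant at its lowest located minimum, by 3.0 kcal/mol, both in electronic energy in the gas phase.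

Two levels remain, each with its own functional and its own basis set. What does the first of them return? It comes out with a barrier in electronic energy above the reactant at its lowest located minimum at ωB97X-D/6-311+G(d,p)//B3LYP-D3(BJ)/def2-SVP in the gas phase that comes to 21.8 kcal/mol. Set against B3LYP-D3(BJ)/def2-SVP, ωB97X-D/6-311+G(d,p)//B3LYP-D3(BJ)/def2-SVP raises the barrier, counted from the reactant at its lowest located minimum, by 4.7 kcal/mol, both in electronic energy in the gas phase. Beside it stands a reaction energy in electronic energy between the separate, relaxed molecules of the two sides at ωB97X-D/6-311+G(d,p)//B3LYP-D3(BJ)/def2-SVP in the gas phase that comes to -35.0 kcal/mol.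

And the remaining level? The single point there has a barrier in electronic energy above the reactant at its lowest located minimum at M06-2X/def2-TZVP//B3LYP-D3(BJ)/def2-SVP in the gas phase that comes to 24.6 kcal/mol. The energy of the step is a reaction energy in electronic energy between the separate, relaxed molecules of the two sides at M06-2X/def2-TZVP//B3LYP-D3(BJ)/def2-SVP in the gas phase that comes to -30.2 kcal/mol. Set against B3LYP-D3(BJ)/def2-SVP, M06-2X/def2-TZVP//B3LYP-D3(BJ)/def2-SVP raises the barrier, counted from the reactant at its lowest located minimum, by 7.5 kcal/mol, both in electronic energy in the gas phase.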